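The bonds to be made and broken are read from the drawn reaction, `CCC(=O)[C:4](=[CH2:6])[C:9](C(=O)OC)=[N+:2]=[N-:7]>>CCC(=O)[C:4]1=[C:9](C(=O)OC)[N:2]=[N:7][CH2:6]1`: C6-N7 forms, C4-C9 rises to a double bond, C6-C4 and C9-N2 drop to single bonds, and no bond breaks outright. As drawn, from left to right, this step is a 1,5-electrocyclisation of a vinyldiazo compound to a 3H-pyrazole.

The reactant, `[CH2:6]=[C:4](C(=O)CC)[C:9](=[N+:2]=[N-:7])C(=O)OC`, is an open chain and holds no ring. Its carbon C4 carries three substituents: the methylene end C6, joined to it by a double bond; the carbonyl carbon of an ethyl ketone; and C9. The atom C9 carries the methyl ester group and the diazo unit, in which N2 is the inner nitrogen and N7 the terminal one. As drawn, N2 bears a formal positive charge and N7 a formal negative charge. Neither C4 nor C9 bears a hydrogen, in this structure or in the product. Three of the reacting atoms are carbon and two are nitrogen. The chain of reacting atoms runs C6, C4, C9, N2, N7, and its two ends are C6 and N7. The ethyl group of the ketone and the methyl group of the ester stand outside this chain.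

The new bond C6-N7 links the two ends of that chain, so a ring closes. The product, `CCC(=O)[C:4]1=[C:9](C(=O)OC)[N:2]=[N:7][CH2:6]1`, carries a ring of five atoms. Going round it from C4, the ring runs through C9, N2, N7 and C6 and back to C4. The atom C6 is now a ring methylene group bonded to C4 and N7, and it keeps both of its hydrogens, so no hydrogen moves in this step. N2-N7 is drawn as a double bond in both structures. The formal charges of the reactant are gone in the product, where N2 is bonded to C9, N7 is bonded to C6, and both nitrogens are neutral as drawn. The ring's carbon-carbon double bond now joins C4 and C9. Both carbonyl groups stay where they began: the ketone carbonyl carbon is attached to C4 and the ester carbonyl carbon to C9, on both sides of the arrow.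

How far a bond has come means the share that it has made of its change in Wiberg bond order between the path's two ends; energies are electronic, at B3LYP-D3(BJ)/def2-SVP, in the gas phase, counted from the minimum at the reactant end of the path. The barrier comes to 28.3 kcal/mol, the reaction energy to -2.1 kcal/mol. At the saddle point C6-N7 measures 2.16 Å (bond order 0.46). The 58 steps of its class, computed alike, have a median of 41% for how far the forming bond has come at the saddle point, and eight of ten lie between 38% and 43%; here it is 42%: this step lies at the upper edge of that span. These steps split at their median reaction energy, -2.4 kcal/mol: the half with the lower reaction energies has its saddle points at a median of 40%, the other half at 42%: in this class the bonds have come less far at the saddle points of the steps with the lower reaction energies; this step is of the half with the higher reaction energies. Taken class by class, 87 classes computed alike: the classes' saddle points lie at a median of 27% in the third with the most downhill median reaction energies (-107.9 kcal/mol to -31.5 kcal/mol), 39% in the middle third, 51% in the third at the uphill end (-9.5 kcal/mol to +39.7 kcal/mol); this step's class, at -2.4 kcal/mol, belongs to the last third; for related steps textbooks know this direction, the more downhill the earlier the saddle point, as the Hammond postulate. At the more reliable ωB97M-V/def2-TZVP the median reaction energy for this step's class would be about -9 kcal/mol in place of -2.4 kcal/mol.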